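Student: How far does the barrier of this step differ from one level of theory to another?

Tutor: Let us start with the drawing, `Br[C:8]1=[CH:5][C@@H:2]([B:7]2OCCO2)[CH:3]=[CH:9]1>>Br[C:8]1=[CH:9][C@H:3]([B:7]2OCCO2)[CH:2]=[CH:5]1`. On the left, C2 carries a hydrogen and the boron atom B7, and B7 sits in a five-membered ring with two oxygen atoms and two carbon atoms. C2 belongs to a five-membered carbon ring, and its two ring neighbours are C3 and C5, each carrying a hydrogen. C3 is double-bonded to C9, and C5 is double-bonded to C8, the carbon that carries the bromine. Across the arrow, B7-C3 forms and B7-C2 breaks. C2-C5 rises to a double bond, and so does C9-C8, while C3-C9 and C8-C5 each drop to a single bond.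

As drawn, from left to right, this step is a [1,5]-sigmatropic shift of a boryl group around a cyclopentadiene ring. The two sides of this step are mirror images of one molecule, which a drawing without stereo marks does not show: the step is degenerate.

Two questions are open. How high is the saddle point, and how far does that number differ from level to level? The saddle point and the minima on both sides were optimised at B3LYP-D3(BJ)/def2-SVP, and every other level here is a single point on those geometries. Here the level is B3LYP-D3(BJ)/def2-SVP in the gas phase, energies are told in electronic energy and a barrier is measured from the reactant at its lowest located minimum, save where something else is named. For the step itself, the calculation finds a barrier that comes to 13.9 kcal/mol in electronic energy above the reactant at its lowest located minimum at B3LYP-D3(BJ)/def2-SVP in the gas phase. The step as a whole carries a reaction energy that comes to 0.0 kcal/mol in electronic energy between the reactant and the product, each at its lowest located minimum at B3LYP-D3(BJ)/def2-SVP in the gas phase.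

Now keep the functional of the geometry and change the basis set. That single point brings a barrier that comes to 14.5 kcal/mol in electronic energy above the reactant at its lowest located minimum at B3LYP-D3(BJ)/6-31G(d)//B3LYP-D3(BJ)/def2-SVP in the gas phase. Beside it stands a reaction energy that comes to 0.0 kcal/mol in electronic energy between the reactant and the product, each at its lowest located minimum at B3LYP-D3(BJ)/6-31G(d)//B3LYP-D3(BJ)/def2-SVP in the gas phase. Going from B3LYP-D3(BJ)/def2-SVP to B3LYP-D3(BJ)/6-31G(d)//B3LYP-D3(BJ)/def2-SVP, in electronic energy in the gas phase, moves the barrier, counted from the reactant at its lowest located minimum, by 0.6 kcal/mol: the two values count as about the same.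

What does a different functional give, taken with the basis set of the geometry and then with a second basis set? With the basis set of the geometry, the answer is a barrier that comes to 10.6 kcal/mol in electronic energy above the reactant at its lowest located minimum at PBE0-D3(BJ)/def2-SVP//B3LYP-D3(BJ)/def2-SVP in the gas phase. Alongside it comes a reaction energy that comes to 0.0 kcal/mol in electronic energy between the reactant and the product, each at its lowest located minimum at PBE0-D3(BJ)/def2-SVP//B3LYP-D3(BJ)/def2-SVP in the gas phase. Going from B3LYP-D3(BJ)/def2-SVP to PBE0-D3(BJ)/def2-SVP//B3LYP-D3(BJ)/def2-SVP, in electronic energy in the gas phase, lowers the barrier, counted from the reactant at its lowest located minimum, by 3.3 kcal/mol. With the second basis set, we have a barrier that comes to 11.9 kcal/mol in electronic energy above the reactant at its lowest located minimum at PBE0-D3(BJ)/def2-TZVP//B3LYP-D3(BJ)/def2-SVP in the gas phase. Its partner is a reaction energy that comes to 0.0 kcal/mol in electronic energy between the reactant and the product, each at its lowest located minimum at PBE0-D3(BJ)/def2-TZVP//B3LYP-D3(BJ)/def2-SVP in the gas phase. Going from B3LYP-D3(BJ)/def2-SVP to PBE0-D3(BJ)/def2-TZVP//B3LYP-D3(BJ)/def2-SVP, in electronic energy in the gas phase, lowers the barrier, counted from the reactant at its lowest located minimum, by 2.0 kcal/mol.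

Two further levels remain, each with a functional of its own on that second basis set. The first of them yields a barrier that comes to 12.8 kcal/mol in electronic energy above the reactant at its lowest located minimum at M06-2X/def2-TZVP//B3LYP-D3(BJ)/def2-SVP in the gas phase. With it goes a reaction energy that comes to 0.0 kcal/mol in electronic energy between the reactant and the product, each at its lowest located minimum at M06-2X/def2-TZVP//B3LYP-D3(BJ)/def2-SVP in the gas phase. Going from B3LYP-D3(BJ)/def2-SVP to M06-2X/def2-TZVP//B3LYP-D3(BJ)/def2-SVP, in electronic energy in the gas phase, lowers the barrier, counted from the reactant at its lowest located minimum, by 1.1 kcal/mol. The other yields a barrier that comes to 14.0 kcal/mol in electronic energy above the reactant at its lowest located minimum at ωB97M-V/def2-TZVP//B3LYP-D3(BJ)/def2-SVP in the gas phase. Beside that barrier stands a reaction energy that comes to 0.0 kcal/mol in electronic energy between the reactant and the product, each at its lowest located minimum at ωB97M-V/def2-TZVP//B3LYP-D3(BJ)/def2-SVP in the gas phase. Going from B3LYP-D3(BJ)/def2-SVP to ωB97M-V/def2-TZVP//B3LYP-D3(BJ)/def2-SVP, in electronic energy in the gas phase, moves the barrier, counted from the reactant at its lowest located minimum, by 0.1 kcal/mol: the two values count as about the same.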